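`[O:4]=[C:5]([N:10]1[CH2:7][CH2:1][C:3](/[CH:6]=C\C2(O)CCN(CC2)C(c2ccccc2)=O)([CH2:8][CH2:9]1)[OH:2])c1ccccc1`

Every bond stays. Each atom keeps its neighbours, the benzoyl group stays on N10, and the alkene link between the carbinol carbons stays whole. Start and end carry the same drawing.

`[O:4]=[C:5]([N:10]1[CH2:7][CH2:1][C:3](/[CH:6]=C\C2(O)CCN(CC2)C(c2ccccc2)=O)([CH2:8][CH2:9]1)[OH:2])c1ccccc1`

I read the moving part off it: C7-C1-C3-C8-C9-N10. That path runs round the ring, from the carbon beside N10, through C3 at the far corner, and back to N10. I leave the other piperidine ring and both phenyl rings aside. What happens here is a piperidine ring passing out of its chair. Where do my numbers come from? The source of both geometries and energies is OrbMol v2, a neural network potential. Now the groups on C3. O2 on C3 is equatorial and C6 on C3 is axial in the starting chair. The path starts from this chair, which need not be the lower one. From the chair the ring goes over to a twist-boat.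

The forecaster looked at N10 and judged it nearly planar, its lone pair shared with the carbonyl C5-O4, which made the torsions around it softer than in a saturated carbocycle, though the amide still had to stay conjugated and the saving looked modest. The forecaster then turned to C3, the quaternary corner opposite N10, and took the axial alkenyl carbon C6 to suffer mild syn-axial contacts that the twist-boat partly relieved, while the small equatorial O2 added little. The cis alkene seemed to hold the other carbinol near, so a hydrogen bond from O2 looked likely; the flexible side chain could follow the twisting ring, and only a small part of that bond seemed lost, offsetting some of the relief. The barrier, in this view, came from eclipsing around C1-C3 and C3-C8, where the substituted centre added some cost, and it was placed a little under the carbocycle value. The twist-boat was placed some way above the start, with amide flattening and relieved axial strain offsetting the eclipsing that remained.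

Now the calculation speaks. Gas-phase electronic energy is meant, measured from the first minimum, if nothing else is said. The climb tops out at a saddle point 7.0 kcal/mol above the start in electronic energy. The barrier comes from one starting conformer. For the barrier in electronic energy the forecast came to 8.8 kcal/mol, 1.8 kcal/mol too high. I also write down 7.0 kcal/mol as the free energy of activation at 298 K (low modes treated after Grimme).

Then the end of the step. The step ends 4.3 kcal/mol above its start in electronic energy. For end minus start in electronic energy the guess, 4.3 kcal/mol, equals what was computed. In free energy at 298 K the end lies at 4.1 kcal/mol against the start. The twist-boat sits behind a barrier of 2.7 kcal/mol in electronic energy for the way back.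

Now the amide corner. At the saddle point the sum of the three bond angles at N10 comes to 359°; it is about 355° in the chair and about 360° in the twist-boat. At the transition state the tilt about C5-N10, counted from flat, comes to about 0°. The opposite chair lies beyond this step and was not calculated. How does the ring itself travel? The total pucker of the ring moves from 0.55 Å through 0.59 Å at the saddle to 0.75 Å. A last caution on my numbers. The potential approximates ωB97M-V with def2-TZVPD.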